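The methoxymethyl member: `CC[C:2](C)=[N+:6]=[N-:7].COC[C:1]#[CH:4]>>CC[C@@:2]1(C)[N:6]=[N:7][C:1](COC)=[CH:4]1`. The methyl member: `CC[C:2](C)=[N+:6]=[N-:7].C[C:1]#[CH:4]>>CC[C@@:2]1(C)[N:6]=[N:7][C:1](C)=[CH:4]1`. The pair shown is made of two reactions of a single class: from left to right as drawn, a 1,3-dipolar cycloaddition of a diazo compound to an alkyne each time. The single change between the two structures is the group on C1: a methoxymethyl group in the methoxymethyl member, a methyl group in the methyl member. On the left-hand side of each reaction stand two molecules: the diazo compound, with C2 doubly bonded to N6 and N6 doubly bonded to N7, a positive formal charge on N6 and a negative one on N7; and a terminal alkyne, with a triple bond C1-C4 and a hydrogen on C4. The right-hand side holds one molecule, a five-membered ring of C2, N6, N7, C1 and C4, with no formal charges. Two bonds are new there: C2-C4 and N7-C1. No pair of atoms bonded on the left-hand side has lost its bond, yet C2-N6 drops to a single bond, and C4-C1, triple on the left-hand side, is a double bond on the right-hand side. The changed group is bonded directly to C1 on both sides, and C1 is one of the atoms whose bonds change: an alkyne carbon on the left-hand side, a ring carbon bonded to N7 on the right-hand side. In the methoxymethyl member the group's methylene carbon is the atom on C1, and its oxygen stands one bond beyond that carbon. Neither the kind of energy nor the medium changes: each number is an electronic reaction energy in the gas phase; for both members the reaction energy is taken between the separate, relaxed molecules of the two sides, right-hand side less left-hand side; reaction energies are ranked with their signs, the more negative being the lower, and not ranked at 1.0 kcal/mol or less apart; reactants and products keep the structures optimised at B3LYP-D3(BJ)/def2-SVP, at whichever level their energy is computed. At B3LYP/def2-SVP the reaction energy of the methoxymethyl member is -51.8 kcal/mol and that of the methyl member -49.4 kcal/mol; the methoxymethyl member's reaction energy is the lower of the two, by 2.4 kcal/mol. The methoxymethyl member has a reaction energy of -58.5 kcal/mol at B3LYP-D3(BJ)/def2-SVP, the methyl member one of -56.3 kcal/mol; the methoxymethyl member's reaction energy is the lower of the two, by 2.2 kcal/mol. The methyl member's reaction energy less the methoxymethyl member's equals the energy of an exchange on paper, in which the methyl member's reaction runs forwards and the methoxymethyl member's backwards. From B3LYP/def2-SVP to B3LYP-D3(BJ)/def2-SVP, -6.7 kcal/mol is the shift of the methoxymethyl member's reaction energy and -6.9 kcal/mol that of the methyl member's; the difference was +2.4 kcal/mol and becomes +2.2 kcal/mol: a change of 0.2 kcal/mol. In this class, where 329 pairs of 315 reactions are counted, this change of level shifts a reaction energy by 6.8 kcal/mol and the difference within a pair by 0.7 kcal/mol, median sizes; in eight pairs out of ten the difference changes by at most 1.7 kcal/mol; ranking is possible at B3LYP/def2-SVP for 241 pairs: at B3LYP-D3(BJ)/def2-SVP the ranking comes out the same in 218, opposite in 5, too close to call in 18; that count includes this pair. For one more pair from the class, no correction is applied: the difference at B3LYP/def2-SVP is taken over at B3LYP-D3(BJ)/def2-SVP, and eight times out of ten that misses by 1.7 kcal/mol or less; in 218 of the 241 ranked pairs the lower member stays the same; for a single reaction energy the median shift is 6.8 kcal/mol, two times the difference's 0.7 kcal/mol or more; the counts compare one setting with the other and give no verdict on either level. This pair's own difference changes by 0.2 kcal/mol between the two settings, within the rule's 1.7 kcal/mol; and the methoxymethyl member keeps the lower reaction energy from B3LYP/def2-SVP to B3LYP-D3(BJ)/def2-SVP.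

How often such an estimate holds was counted on some computed cases of the class; for further cases it may hold less often.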